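The forecaster thought the ring was the place to start: five atoms, with two carbonyl groups side by side. The step as drawn is `COC(OC)[C:3]1=[C:4](C)[O:10][C:7](=[O:6])[C:5]1=[O:9]>>COC(OC)[C:3]([C:4](C)=[O:10])=[C:5]=[O:9].[C-:7]#[O+:6]`.

The step drawn here, read from left to right, is a loss of carbon monoxide from a furan-2,3-dione to an alpha-oxoketene.

Read the drawing from left to right. C3 carries the carbon with two methoxy groups, C4 carries the methyl group, and C3 and C4 share the ring double bond. C7 sits between O10 and C5 and carries O6 as its carbonyl oxygen, while C5 carries O9. Both ring bonds at C7 break, O10-C7 and C7-C5, and C7 leaves with O6 as carbon monoxide. In the open chain that remains, O10-C4 rises to a double bond, C3-C4 drops to a single bond and C5-C3 rises to a double bond, while in the carbon monoxide C7-O6 rises to a triple bond. C4 ends up as a ketone carbon and C5 as the middle carbon of a ketene.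

The forecaster judged this step to need heating and yet to be within reach, and it guessed its barrier from that judgement. The forecaster pictured both ring bonds to C7 breaking in one motion, with the two bonds unequally stretched. The forecaster judged C7-C5 to be the weaker and longer bond in the reactant, and it expected that bond to stretch the more at the transition state. O10-C7 should stretch less, because donation from the oxygen lone pairs into C7 should keep it partly bonded. With one bond largely broken and the other only partly, the transition state would sit in the middle.

Now the calculation. What follows is free energy (low modes after Grimme, 1 atm) at ωB97X-D/def2-TZVP on geometries from B3LYP-D3(BJ)/def2-SVP in the gas phase wherever nothing else is named, with each barrier counted from the minimum at the reactant end of the path.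

The calculation puts the step at a barrier of 28.9 kcal/mol in free energy (low modes after Grimme, 1 atm) above the minimum at the reactant end of the path at ωB97X-D/def2-TZVP//B3LYP-D3(BJ)/def2-SVP in the gas phase. The blind forecast of 33.0 kcal/mol for the barrier in free energy (low modes after Grimme, 1 atm) above the minimum at the reactant end of the path at ωB97X-D/def2-TZVP//B3LYP-D3(BJ)/def2-SVP in the gas phase lies 4.1 kcal/mol over the calculated value.

For the whole step, the ledger closes on a reaction energy in free energy (low modes after Grimme, 1 atm) between the minima at the two ends of the path at ωB97X-D/def2-TZVP//B3LYP-D3(BJ)/def2-SVP in the gas phase that comes to 11.5 kcal/mol.

Back to the ring itself, where a chemist wants to see the two breaking bonds. The carbon-oxygen bond runs from an O10-C7 distance of 1.39 Å at the reactant end of the path to an O10-C7 distance of 2.12 Å at the transition state. The forecast of 1.78 Å for O10-C7 is 0.34 Å shorter than the calculated value.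

The carbon-carbon bond goes from a C7-C5 distance of 1.56 Å at the reactant end of the path to a C7-C5 distance of 2.16 Å at the transition state. The forecast of 2.10 Å for C7-C5 is 0.06 Å shorter than the calculated value and counts as a hit. But the guess that C7-C5 would stretch the more does not hold: O10-C7 has lengthened more at the transition state.

The saddle point carries a single imaginary frequency of 186i cm-1. In that motion, O10-C7 makes up 38% of the stretching of the two breaking bonds in the imaginary mode, and C7-C5 makes up 62% of the stretching of the two breaking bonds in the imaginary mode. Along the path the bonds change in one stage.

How far has each bond come at the saddle point? Bond orders are Wiberg bond orders in the IAO basis and charges are IAO charges, at B3LYP-D3(BJ)/def2-SVP. The two breaking bonds appear as O10-C7 with a bond order of 0.22 at the transition state and C7-C5 with a bond order of 0.30. The rest of the skeleton has O10-C4 with a bond order of 1.65, C5-C3 with a bond order of 1.47 and C3-C4 with a bond order of 1.13. Out at the carbonyl oxygens the structure has C7-O6 with a bond order of 2.41 and C5-O9 with a bond order of 1.96.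

The charges can be read atom by atom. The carbon that leaves runs from C7 with a charge of 0.47 e at the reactant end of the path to C7 with a charge of 0.25 e at the transition state. Its ring neighbour on the carbon side runs from C5 with a charge of 0.29 e at the reactant end of the path to C5 with a charge of 0.43 e at the transition state, and the ring oxygen runs from O10 with a charge of -0.31 e at the reactant end of the path to O10 with a charge of -0.40 e at the transition state.

In terms of progress, O10-C7 has covered 79% of the way to its product bond order, and C7-C5 has covered 66% of the way to its product bond order. On average the two breaking bonds stand at 72% of their change in bond order. The blind forecast that the transition state would be central does not hold: this is a late transition state.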